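`FC(F)(F)[C:9]([O:4][CH2:3][C:1](Cl)=[CH2:2])=[NH:6]`

How much does the barrier of this rearrangement depend on the level of theory I pick?

Start with the bonds: N6-C2 forms and O4-C3 breaks. In the same step, C9-O4 rises to a double bond and N6-C9 drops to a single bond, while C3-C1 rises to a double bond and C1-C2 drops to a single bond. To see this, read the reactant `[CH2:2]=[C:1](Cl)[CH2:3][O:4][C:9](=[NH:6])C(F)(F)F` as a chain of six atoms: N6, C9, O4, C3, C1, C2. C9 carries the trifluoromethyl group and C1 carries the chlorine. In the product `[CH2:3]=[C:1](Cl)[CH2:2][NH:6][C:9](=[O:4])C(F)(F)F`, N6 is bonded to C2 and to C9, and O4 is bonded to C9 alone. At the saddle point the reacting atoms form a ring of six atoms, a chair.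

Now keep two things apart: how the structures were found, and how their energies were evaluated. The saddle point and the minima on both sides were optimised at B3LYP-D3(BJ)/def2-SVP, and every other level here is a single point on those geometries. That leaves three open questions. Which way does each level shift the barrier, and by how much? How high does the barrier stand at each level? And what does each level give for the reaction energy?

Unless something else is named, an energy here is an electronic energy at B3LYP-D3(BJ)/def2-SVP in the gas phase, and a barrier is counted from the reactant at its lowest located minimum.

Take the shifts one level at a time. In the calculation, set against B3LYP-D3(BJ)/def2-SVP, PBE0-D3(BJ)/def2-TZVP//B3LYP-D3(BJ)/def2-SVP raises the barrier, counted from the reactant at its lowest located minimum, by 1.8 kcal/mol, both in electronic energy in the gas phase. The next level carries the same basis set under another functional. Computed on those structures, set against B3LYP-D3(BJ)/def2-SVP, ωB97M-V/def2-TZVP//B3LYP-D3(BJ)/def2-SVP raises the barrier, counted from the reactant at its lowest located minimum, by 4.2 kcal/mol, both in electronic energy in the gas phase. Then come two levels that share one functional and differ in basis set. For the first of them, set against B3LYP-D3(BJ)/def2-SVP, ωB97X-D/6-311+G(d,p)//B3LYP-D3(BJ)/def2-SVP raises the barrier, counted from the reactant at its lowest located minimum, by 3.7 kcal/mol, both in electronic energy in the gas phase. For the second, set against B3LYP-D3(BJ)/def2-SVP, ωB97X-D/def2-SVP//B3LYP-D3(BJ)/def2-SVP raises the barrier, counted from the reactant at its lowest located minimum, by 6.5 kcal/mol, both in electronic energy in the gas phase.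

Now the barriers themselves, in the same order of levels, each with the name of its level beside it: the barrier in electronic energy above the reactant at its lowest located minimum in the gas phase, always with the saddle point and the minima on both sides as optimised at B3LYP-D3(BJ)/def2-SVP, comes to 35.0 kcal/mol at B3LYP-D3(BJ)/def2-SVP, 36.9 kcal/mol at PBE0-D3(BJ)/def2-TZVP, 39.2 kcal/mol at ωB97M-V/def2-TZVP, 38.7 kcal/mol at ωB97X-D/6-311+G(d,p) and 41.6 kcal/mol at ωB97X-D/def2-SVP.

That leaves the reaction energy, from the starting level onward. The calculation gives a reaction energy of -19.8 kcal/mol in electronic energy between the separate, relaxed molecules of the two sides at B3LYP-D3(BJ)/def2-SVP in the gas phase. The next two levels give a reaction energy of -18.8 kcal/mol in electronic energy between the separate, relaxed molecules of the two sides at PBE0-D3(BJ)/def2-TZVP//B3LYP-D3(BJ)/def2-SVP in the gas phase and a reaction energy of -17.1 kcal/mol in electronic energy between the separate, relaxed molecules of the two sides at ωB97M-V/def2-TZVP//B3LYP-D3(BJ)/def2-SVP in the gas phase. The pair that shares one functional gives a reaction energy of -19.8 kcal/mol in electronic energy between the separate, relaxed molecules of the two sides at ωB97X-D/6-311+G(d,p)//B3LYP-D3(BJ)/def2-SVP in the gas phase and a reaction energy of -20.6 kcal/mol in electronic energy between the separate, relaxed molecules of the two sides at ωB97X-D/def2-SVP//B3LYP-D3(BJ)/def2-SVP in the gas phase.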